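The bonds to make and the bonds to break, by label, come from this drawing: `FC(F)[C:6]#[N+:5][S-:2].COC[C:9](c1ncco1)=[O:8]>>COC[C@@:9]1(c2ncco2)[S:2][N:5]=[C:6](C(F)F)[O:8]1`.

As drawn, from left to right, this step is a 1,3-dipolar cycloaddition of a nitrile sulfide to a carbonyl group.

Two molecules stand on the left. The first is the nitrile sulfide, a chain of C6, N5 and S2, with a triple bond between C6 and N5, a formal plus charge on N5 and a formal minus charge on S2. A difluoromethyl group sits at C6. The second molecule is a ketone, with a double bond between C9 and O8. At C9 sit a methoxymethyl group and an oxazole ring, attached through the ring carbon that lies between the ring nitrogen and the ring oxygen.

One molecule stands on the right: a neutral compound built on a five-membered ring that runs C9, S2, N5, C6, O8 and back to C9. Two bonds are new. C6-O8 forms, joining the carbon end of the nitrile sulfide to the ketone oxygen. S2-C9 forms, joining the sulfur end to the ketone carbon. No atom leaves, and no pair of bonded atoms is parted. O8-C9 drops to a single bond. C6-N5 is a triple bond on the left and a double bond in the ring. The formal charges on N5 and S2 are gone on the right. C9 is a stereocentre in the product, drawn as one configuration.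

The class is one in which two molecules become one; both reaction energies are taken between the separate, relaxed molecules of the two sides, the reactant side's energy being taken off the product side's; geometries, harmonic frequencies and energies are all computed at B3LYP-D3(BJ)/def2-SVP in the gas phase.

This step has an electronic reaction energy of -36.0 kcal/mol; with zero-point energy it stands at -33.1 kcal/mol: a correction of +2.9 kcal/mol.

Zero-point energy is what vibrations hold even at absolute zero; one molecule made from two has more vibrations than the two had together.

For the 22,029 computed steps of whatever class in which two molecules become one, the largest with 28 non-hydrogen atoms, +4.5 kcal/mol is the median correction, and from +3.4 kcal/mol to +5.6 kcal/mol lie four in five; a step of an unknown class can go by this: add 4.5 kcal/mol to its electronic reaction energy, give or take 1.1 kcal/mol. That margin comes from the classes counted, most of them cycloadditions, and holds less often outside them.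

Among 63 counted steps of this class the median correction is +3.7 kcal/mol; +3.1 kcal/mol to +4.6 kcal/mol holds four in five; the step told here stands under that range.

On a further step of the class the estimate of the reaction energy with zero-point energy is its electronic reaction energy plus 3.7 kcal/mol, give or take 0.9 kcal/mol, that range's farthest reach from its median; the margins told here describe the correction's spread, not the reaction energy's accuracy.

On this step, by the count of molecules alone, -36.0 kcal/mol plus 4.5 kcal/mol gives -31.5 kcal/mol, 1.6 kcal/mol from the computed -33.1 kcal/mol: outside the count's margin of 1.1 kcal/mol.

The class's rule yields -36.0 kcal/mol plus 3.7 kcal/mol, that is -32.3 kcal/mol, and leaves 0.8 kcal/mol to the computed -33.1 kcal/mol: inside the class's margin of 0.9 kcal/mol; on this step the class's rule is the closer of the two; since the class's margin is the longer side of the class's range, a step beyond the end nearer the median can still lie inside that margin. B3LYP-D3(BJ)/def2-SVP puts this step's electronic reaction energy too high: on the same geometries ωB97M-V/def2-TZVP gives -45.2 kcal/mol.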